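Given the step `CO[B:7](OC)[CH2:6]/[CH:5]=[CH:2]/c1ccncc1>>CO[B:7](OC)[C@H:2](c1ccncc1)[CH:5]=[CH2:6]`, which bonds change, and how high is its barrier?

One bond has to be made and one broken at boron: B7-C2 forms and B7-C6 breaks. Along the carbon chain, C6-C5 rises to a double bond and C5-C2 drops to a single bond, all in the same step.

Read from the reactant, boron B7 carries two methoxy groups and one carbon, the methylene C6. C6 is joined to C5, and C5 is joined by a double bond to C2, which carries one hydrogen and a ring with one nitrogen atom. That ring has six atoms and is attached through the carbon opposite its nitrogen. The double bond is drawn trans, with C6 and the ring on opposite sides of it, and it stands directly on the ring.

In the product, B7 is bonded to C2. C2 therefore carries boron, the ring, C5 and one hydrogen: four different groups, and the product is drawn with one defined configuration at that centre. The reactant has no such centre. C5 and C6 now make up a vinyl group with C6 as its methylene end, and C2 stands between that double bond and the ring.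

The boryl group has moved from one end of the three-carbon chain to the other. Boron has three substituents on both sides, two methoxy oxygens and one carbon, and only the identity of that carbon changes. No hydrogen changes its place: C6 has two on both sides, C5 one and C2 one. The methoxy groups and the nitrogen-bearing ring come through unchanged, and reactant and product are isomers. One saddle point links these two structures, and its height is the number asked for.

No structure was relaxed in a solvent: each number there rests on single points at the gas-phase geometries and is set against the gas phase; energies are electronic, at B3LYP-D3(BJ)/def2-SVP, the barrier counted from the minimum at the reactant end of the path; 0.5 kcal/mol or less counts as about the same. The calculation gives a barrier of 42.3 kcal/mol in the gas phase. Acetonitrile lowers the barrier by 1.1 kcal/mol in the conductor-like model and lowers it by 0.5 kcal/mol in SMD: the second counts as about the same as in the gas phase. Toluene lowers the barrier by 0.6 kcal/mol in the conductor-like model and raises it by 0.4 kcal/mol in SMD: the second counts as about the same as in the gas phase. In the conductor-like model the barrier comes out about the same in acetonitrile and in toluene: 0.5 kcal/mol apart. The charges are IAO charges. As drawn, the labelled atoms are the boron B7 and the three chain carbons C6, C5 and C2; at them B7-C2 forms, B7-C6 breaks, C6-C5 rises to a double bond and C5-C2 drops to a single bond. At the transition state the labelled atoms bear about as much charge, signs aside, as at the reactant end of the path. Take 100 steps computed alike whose labelled atoms bear about as much charge, signs aside, at the transition state: acetonitrile in the conductor-like model lowers the barrier in 46 of them, leaves it about the same in 36 and raises it in 18; this step is among the 46 with the lower barrier; in SMD acetonitrile leaves this step's barrier about the same.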